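`CC[C@@H:5](Cc1ccccc1)[C:4](=O)[CH:2]=[N+:9]=[N-:6]>>CC[C@@H:5](Cc1ccccc1)[CH:2]=[C:4]=O.[N:9]#[N:6]`

`CC[C@@H:5](C(F)(F)F)[C:4](=O)[CH:2]=[N+:9]=[N-:6]>>CC[C@@H:5](C(F)(F)F)[CH:2]=[C:4]=O.[N:9]#[N:6]`

Read from left to right, both reactions drawn here are of one class: each is a Wolff rearrangement.

What stays the same in the benzyl member and the trifluoromethyl member is the working end of the molecule. Each starts as a diazo ketone: the carbonyl carbon, C4, carries its oxygen and is bonded on one side to C5 and on the other to C2. C2 carries one hydrogen and the diazo unit, with N9 bonded to C2 and N6 at the outer end. N9 carries the formal plus charge and N6 the formal minus charge. C5 is a saturated carbon with one hydrogen and an ethyl group, and both stay on it in the two reactions. Two bonds break, C2-N9 and C5-C4, and one forms, C5-C2. C4-C2, a single bond in the starting material, rises to a double bond. N9 and N6 leave as a molecule of nitrogen gas, joined there by a triple bond. The one group that differs is the remaining substituent on C5: a methylene carrying a phenyl ring in the benzyl member, and a carbon carrying three fluorines in the trifluoromethyl member. That group sits directly on C5, an atom that loses one carbon-carbon bond and gains another. The products are a ketene, with C5 on C2 and the chain of C2, C4 and oxygen joined by two double bonds, and the nitrogen gas.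

The numbers compared are barriers at B3LYP-D3(BJ)/def2-SVP in the gas phase; the zero of both barriers is the reactant at its lowest located minimum; no lower barrier is named where the two lie within 1.0 kcal/mol; both kinds of energy are asked on one set of geometries, optimised at B3LYP-D3(BJ)/def2-SVP, with the harmonic frequencies from there; to get the zero-point-corrected energy, the harmonic vibrations' zero-point energy is added to the electronic energy.

In electronic energy the barrier is 50.1 kcal/mol for the benzyl member and 44.4 kcal/mol for the trifluoromethyl member; between the two lies a gap of 5.7 kcal/mol, the trifluoromethyl member being the lower.

In the zero-point-corrected energy the calculation gives 46.4 kcal/mol for the benzyl member and 40.5 kcal/mol for the trifluoromethyl member; the trifluoromethyl member's is the lower by 5.9 kcal/mol.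

With the change of the kind of energy the benzyl member's barrier moves by -3.7 kcal/mol and the trifluoromethyl member's by -3.9 kcal/mol: the gap (the trifluoromethyl member's barrier less the benzyl member's) goes from -5.7 kcal/mol to -5.9 kcal/mol and so moves by 0.2 kcal/mol.

Taking the counted pairs of the class together, 135 pairs of 108 reactions, 3.7 kcal/mol is the median size of a barrier's move and 0.2 kcal/mol that of a gap's; eight of ten gaps move by 0.4 kcal/mol or less; the order that is called in electronic energy, in 64 pairs, stands in the zero-point-corrected energy in 54, is turned round in none and is too close to call in 10; the count holds this pair too.

Turning to a further pair of the class, the estimate of the gap in the zero-point-corrected energy is the gap in electronic energy, to within 0.4 kcal/mol in eight cases of ten; the barriers themselves move at least twice as far: 3.7 kcal/mol in the median against 0.2 kcal/mol; how true the harmonic treatment is lies outside these numbers.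

Here the gap moves by 0.2 kcal/mol and so lies within the 0.4 kcal/mol that eight of ten keep; and the order stands: the lower barrier is the trifluoromethyl member's in electronic energy and in the zero-point-corrected energy.

How often such an estimate holds was counted on some computed cases of the class; for further cases it may hold less often.

On the same geometries the more reliable ωB97M-V/def2-TZVP gives electronic barriers of 41.7 kcal/mol for the benzyl member and 34.0 kcal/mol for the trifluoromethyl member.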